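In `CO[C:6](=[O:9])[N-:5][N+:4]#[C:1]C1CCC1>>CO[c:6]1[o:9][c:1](C2CCC2)[n:4][n:5]1`, a cyclobutyl group sits on C1 and a methoxy group on C6, and C6 also carries the carbonyl oxygen O9. As drawn, from left to right, this step is a ring closure of an N-acyl nitrile imine to a 1,3,4-oxadiazole. The ring closes through the carbonyl oxygen of the alkoxycarbonyl group on nitrogen, not through that group's alkoxy oxygen.

What stands on the left? An open chain runs from C1 through N4 and N5 to C6. C1 and N4 share a triple bond, N4 bears a formal positive charge and N5 a formal negative one. O9 is doubly bonded to C6.

What stands on the right? A molecule with no formal charges, built on a five-membered ring of two carbons, two nitrogens and one oxygen. The two nitrogens are neighbours in that ring, and the oxygen lies between the two carbons.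

Which bonds change? C1-O9 is the new bond, and it closes the ring. The drawing loses no link between any two atoms. Written with localised bonds, the ring has C1-N4 as a double bond where the reactant has a triple one. N5-C6 rises to a double bond, and C6-O9 drops to a single bond.

What surrounds the reacting atoms on the product side? C1 has O9, N4 and a cyclobutyl carbon as neighbours. C6 has O9, N5 and the methoxy oxygen.

Only the level of the energy changes: the geometries are those of B3LYP-D3(BJ)/def2-SVP; reaction energies are differences between the reactant and the product, each at its lowest located minimum; the energies are electronic, in the gas phase. From B3LYP-D3(BJ)/def2-SVP to ωB97M-V/def2-TZVP this step's reaction energy goes from -21.4 kcal/mol to -29.2 kcal/mol: a shift of -7.8 kcal/mol. Among the 134 steps counted for this class, the median shift is -8.9 kcal/mol and eight of ten fall between -9.7 kcal/mol and -8.1 kcal/mol; this step is among those counted and lies over that span. On a further step of the class, take 8.9 kcal/mol off its reaction energy at B3LYP-D3(BJ)/def2-SVP to estimate the one at ωB97M-V/def2-TZVP, usually to within 0.8 kcal/mol, that span's farthest reach from its median; such a margin covers the move from one level to the other and says nothing of the error left at the second. This step by the rule: -21.4 kcal/mol less 8.9 kcal/mol comes to -30.3 kcal/mol; the value computed at ωB97M-V/def2-TZVP is -29.2 kcal/mol; the difference, 1.1 kcal/mol, is outside the margin.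

How often such an estimate holds was counted on some computed cases of the class; for further cases it may hold less often.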